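Let us put the step on the board: `CCC[C:7]#[N+:1][S-:5].C[C:3]#[C:8]C=O>>CCC[c:7]1[n:1][s:5][c:8](C=O)[c:3]1C`.

Start with the left-hand molecules. A propyl chain sits on C7, and C7 is joined to N1, which in turn carries S5 at the far end of a three-atom unit. The formal positive charge stands on N1 and the formal negative charge on S5. In the partner, a methyl group sits on C3 and an aldehyde group on C8. C7-N1 is a triple bond as drawn, and so is C3-C8.

Now the right-hand side. The new bonds are C7-C3 and S5-C8, so the carbon with the propyl chain ends up beside the carbon with the methyl group, and sulfur ends up on the carbon with the aldehyde group. The product carries a five-membered ring: C7, N1 and S5 come from one molecule, C3 and C8 from the other.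

The step drawn here, read from left to right, is a 1,3-dipolar cycloaddition of a nitrile sulfide to an alkyne.

The saddle point and the minima on both sides were optimised at B3LYP-D3(BJ)/def2-SVP, and every other level we look at is a single point on those geometries. That leaves us with some open questions. What does a change of level do to the height of this one saddle point? Does the change have the same sign at each level? And what becomes of the energy between the two sides of the step?

What follows is electronic energy at B3LYP-D3(BJ)/def2-SVP in the gas phase wherever nothing else is named, with each barrier counted from the separated molecules.

We begin with the level that shares the basis set of the geometry's own level. Set against B3LYP-D3(BJ)/def2-SVP, B3LYP/def2-SVP//B3LYP-D3(BJ)/def2-SVP raises the barrier, counted from the separated molecules, by 8.2 kcal/mol, both in electronic energy in the gas phase. Next we take the level that differs in basis set alone. Set against B3LYP-D3(BJ)/def2-SVP, B3LYP-D3(BJ)/6-31G(d)//B3LYP-D3(BJ)/def2-SVP moves the barrier, counted from the separated molecules, by 0.8 kcal/mol, which counts as about the same, both in electronic energy in the gas phase. Then we turn to a level with another functional and another basis set. Set against B3LYP-D3(BJ)/def2-SVP, ωB97M-V/def2-TZVP//B3LYP-D3(BJ)/def2-SVP raises the barrier, counted from the separated molecules, by 5.6 kcal/mol, both in electronic energy in the gas phase.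

How high does that put the saddle point, level by level? On the geometries optimised at B3LYP-D3(BJ)/def2-SVP, the saddle point's and those of the minima on both sides, the barrier in electronic energy above the separated molecules in the gas phase comes to 5.2 kcal/mol at B3LYP-D3(BJ)/def2-SVP, 13.3 kcal/mol at B3LYP/def2-SVP, 5.9 kcal/mol at B3LYP-D3(BJ)/6-31G(d) and 10.7 kcal/mol at ωB97M-V/def2-TZVP.

That leaves the two ends of the step, the separated molecules on the left and the product with its new ring on the right. For these two sides we start from a -80.6 kcal/mol reaction energy in electronic energy between the separate, relaxed molecules of the two sides at B3LYP-D3(BJ)/def2-SVP in the gas phase. Beside it we write a -71.1 kcal/mol reaction energy in electronic energy between the separate, relaxed molecules of the two sides at B3LYP/def2-SVP//B3LYP-D3(BJ)/def2-SVP in the gas phase. Next on the board comes a -80.5 kcal/mol reaction energy in electronic energy between the separate, relaxed molecules of the two sides at B3LYP-D3(BJ)/6-31G(d)//B3LYP-D3(BJ)/def2-SVP in the gas phase. The line under it is a -84.7 kcal/mol reaction energy in electronic energy between the separate, relaxed molecules of the two sides at ωB97M-V/def2-TZVP//B3LYP-D3(BJ)/def2-SVP in the gas phase.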